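Which bonds are new on the product side of this step, which are gone, and what does its reaction energy come to? The reactant `COc1ccc([C:6]#[N+:5][CH-:1][C:9](OC)=[O:8])cc1` has a para-methoxyphenyl group on C6 and, on C1, a methyl ester whose carbonyl carbon is C9 and whose carbonyl oxygen is O8. The product is `COc1ccc(-[c:6]2[o:8][c:9](OC)[cH:1][n:5]2)cc1`. As drawn, from left to right, this step is a ring closure of a C-acyl nitrile ylide to an oxazole. The reactant carries two formal charges, plus on N5 and minus on C1, and C1 bears a single hydrogen. Its reacting chain runs from C6 through N5, C1 and C9 to O8, and the two ends of that chain, C6 and O8, have no bond between them on the left. On the right C6-O8 forms and is the one new bond; it closes a ring. The oxazole is a five-membered ring with one oxygen and one nitrogen. No bond between two atoms is gone altogether from the drawing. What is lost is bond multiplicity: written with localised double bonds, the product has C6-N5 as a double bond where the reactant has a triple bond. C9-O8 drops to a single bond, and the carbonyl group is gone. C1-C9 rises to a double bond. The formal charges are gone as well, and the product is drawn neutral. In the product the para-methoxyphenyl group stands on the ring carbon C6 and the methoxy group on the ring carbon C9. Geometries, harmonic frequencies and energies are all computed at B3LYP-D3(BJ)/def2-SVP in the gas phase; each reaction energy is the difference between the reactant and the product, each at its lowest located minimum: what the product side has, less what the reactant side has; the class is one in which one molecule becomes another; each species counts as an ideal gas at 1 atm, 298.15 K; what is called the entropy term is minus the temperature times the change of entropy: plus where entropy is lost, minus where it is gained. This step's reaction energy: -21.5 kcal/mol in electronic energy, -18.5 kcal/mol in free energy; the correction is +3.0 kcal/mol. The number of molecules stays the same, so translation and nearly all rotation carry over: the entropy term alone comes to +2.0 kcal/mol; the remaining +1.0 kcal/mol of the correction comes from zero-point energy and thermal enthalpy. Class aside, over 17,607 computed steps in which one molecule becomes another, none larger than 26 non-hydrogen atoms, the median correction is +0.1 kcal/mol, four in five from -1.6 kcal/mol to +3.1 kcal/mol; a step of an unknown class can go by the rule by the count of molecules: its electronic reaction energy alone, with a margin of 3.0 kcal/mol. In this one class 54 steps are counted: median correction +4.0 kcal/mol, four fifths of them between +2.9 kcal/mol and +4.7 kcal/mol; this step lies inside that range. For a further step of the class: add 4.0 kcal/mol to its electronic reaction energy to obtain the one in free energy; margin 1.1 kcal/mol, that range's farthest reach from its median, which covers at least four in five of the counted steps; both margins are on the correction between the two kinds of energy, neither on the level's own error. On this step the rule by the count of molecules adds nothing: -21.5 kcal/mol against -18.5 kcal/mol computed, 3.0 kcal/mol apart, inside the count's margin of 3.0 kcal/mol. By the class's rule the estimate is -21.5 kcal/mol plus 4.0 kcal/mol, or -17.5 kcal/mol: a gap of 1.0 kcal/mol to the computed -18.5 kcal/mol, inside that rule's margin of 1.1 kcal/mol; of the two the class's rule lands nearer.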